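The forecaster could see the structures, the bonds that change, the level, the medium and what was asked, and it could see no number of the calculation. The reaction as drawn is `C1CC1[N+:9](=[CH2:8])[O-:3].CCOC(=O)C[C:5]#[CH:7]>>CCOC(=O)C[C:5]1=[CH:7][CH2:8][N:9](C2CC2)[O:3]1`. The step drawn here, read from left to right, is a 1,3-dipolar cycloaddition of a nitrone to an alkyne. Partner A is `[CH2:8]=[N+:9]([O-:3])C1CC1`, which bears O3, C8 and N9, and partner B is `[CH:7]#[C:5]CC(=O)OCC`, which bears C5 and C7. In partner A, C8 is a methylene end joined by a double bond to N9, which carries a formal positive charge, a cyclopropyl group and O3, and O3 carries a formal negative charge. In partner B, C5 and C7 share a triple bond; C7 is the terminal carbon with its hydrogen, and C5 carries a methylene group that links it to the ester group. The drawing calls for two new bonds, C8-C7 and O3-C5, and they close a ring of five atoms: O3, N9, C8, C7 and C5. C8-N9 drops to a single bond, and C7-C5 becomes a double bond.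

The forecaster mistook the unsubstituted C8 for the more nucleophilic end of partner A, which in a nitrone is the oxygen. The forecaster assumed that the cyclopropyl group would add slightly to the reactivity of partner A. The forecaster judged that the ester group would polarize the triple bond only weakly because the methylene group would insulate it from C5. The forecaster thought that C7 would be the somewhat more electrophilic site. The forecaster concluded that the C8-C7 distance would be clearly shorter than the O3-C5 distance at the transition state. The forecaster argued that the alkyne would be poorly activated. A linear triple bond would have to bend at both ends to build the ring, and that cost should show in the barrier above the complex of the two partners. The forecaster assumed that part of the entropy loss of organizing the two partners would already be paid in their complex. The forecaster pictured both forming bonds as still long against their final lengths and the triple bond as only partly bent. A central transition state should follow from that, near the middle of the path.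

The calculation locates a saddle point with a single imaginary frequency of 430i cm-1, and along the path the bonds change in one stage. The reacting atoms form a ring of five atoms there. The new carbon-carbon contact shows a C8-C7 distance of 2.12 Å at the transition state, and the closed ring has a C8-C7 distance of 1.51 Å at the product end of the path. The blind forecast of 2.18 Å for C8-C7 at the transition state was 0.06 Å too long, which counts as a hit. On the oxygen side the optimised structure has an O3-C5 distance of 2.17 Å, which compares with an O3-C5 distance of 1.37 Å at the product end of the path. The blind forecast of 2.35 Å for O3-C5 at the transition state was 0.18 Å too long.

The charges are IAO charges and the bond orders are of Wiberg's kind, in the IAO basis, at B3LYP-D3(BJ)/def2-SVP. The next question is how far the new bonds have come. The bond order of C8-C7 at the transition state, 0.38, is larger than that of O3-C5, 0.28. Measured along the path from the partners to the ring, C8-C7 stands at 38% of its change in bond order at the transition state, and O3-C5 stands at 27% of its change in bond order. The two forming bonds have made 33% of their change in bond order on average, and the pair has a synchronicity of 0.84 at the transition state. The bonds already present in the partners show a C8-N9 bond order of 1.38 at the transition state, a C7-C5 bond order of 2.48 and an N9-O3 bond order of 1.22. Of the stretching of the two forming bonds in the imaginary mode, C8-C7 makes up 66%, and of the stretching of the two forming bonds in the imaginary mode, O3-C5 makes up 34%. The blind forecast that the transition state would be central does not hold: this is an early transition state.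

The charges on the reacting atoms belong to the same picture of the structure. The path has a charge of -0.26 e on C8 at the reactant end of the path and a charge of -0.18 e on C8 at the transition state. The other atom of the new carbon-carbon contact has a charge of -0.24 e on C7 at the reactant end of the path and a charge of -0.25 e on C7 at the transition state. On the oxygen side stand a charge of -0.53 e on O3 at the reactant end of the path and a charge of -0.46 e on O3 at the transition state. The carbon across from it has a charge of -0.01 e on C5 at the reactant end of the path and a charge of 0.03 e on C5 at the transition state. Taken as whole molecules, the two carry a net charge of 0.01 e on partner A at the transition state and a net charge of -0.01 e on partner B at the transition state.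

The energies remain. The level is M06-2X/def2-TZVP//B3LYP-D3(BJ)/def2-SVP in the gas phase, the energies are given in free energy (low modes after Grimme, 1 atm) and a barrier is counted from the complex of the two partners, unless something else is named. The step as a whole comes with a -34.8 kcal/mol reaction energy in free energy (low modes after Grimme, 1 atm) between the minima at the two ends of the path at M06-2X/def2-TZVP//B3LYP-D3(BJ)/def2-SVP in the gas phase. Among the frontier orbitals, partner A has the HOMO of partner A at -6.1 eV at B3LYP-D3(BJ)/def2-SVP and the LUMO of partner A at -0.7 eV at B3LYP-D3(BJ)/def2-SVP. Partner B has the HOMO of partner B at -7.4 eV at B3LYP-D3(BJ)/def2-SVP and the LUMO of partner B at 0.1 eV at B3LYP-D3(BJ)/def2-SVP. The gap from the HOMO of partner A to the LUMO of partner B at B3LYP-D3(BJ)/def2-SVP, 6.2 eV, is smaller than the gap from the HOMO of partner B to the LUMO of partner A at B3LYP-D3(BJ)/def2-SVP, 6.7 eV. Reaching the saddle point also costs each molecule a change of shape. The electronic distortion energy of partner A at B3LYP-D3(BJ)/def2-SVP in the gas phase, 13.0 kcal/mol, is larger than that of partner B, 10.8 kcal/mol. Against this stands an electronic interaction energy of -19.0 kcal/mol between the two distorted partners at the transition state at B3LYP-D3(BJ)/def2-SVP in the gas phase. The 13.0 kcal/mol of electronic energy to distort partner A, the 10.8 kcal/mol of electronic energy to distort partner B and the electronic interaction energy of -19.0 kcal/mol between them add up to the barrier of 4.8 kcal/mol in electronic energy above the separated molecules at B3LYP-D3(BJ)/def2-SVP in the gas phase. The step itself then faces a barrier that comes to 22.9 kcal/mol in free energy (low modes after Grimme, 1 atm) above the complex of the two partners at M06-2X/def2-TZVP//B3LYP-D3(BJ)/def2-SVP in the gas phase. The blind forecast of 22.0 kcal/mol for the barrier in free energy (low modes after Grimme, 1 atm) above the complex of the two partners at M06-2X/def2-TZVP//B3LYP-D3(BJ)/def2-SVP in the gas phase was 0.9 kcal/mol too low, which counts as a hit.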